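The question is how high the barrier of the step `c1(cc2c(cc(Cn3cc(Cn4c(n(nc4)-c4ccccc4)=O)nn3)[c:3](n2)[Cl:6])cc1)Cl.[n-:4]1cccc1>>c12c(n[c:3](-[n:4]3cccc3)c(Cn3cc(Cn4cnn(c4=O)-c4ccccc4)nn3)c1)cc(Cl)cc2.[Cl-:6]` stands and how long C3-N4 and C3-Cl6 measure at the saddle point. The forecaster could see only the structures, the bonds that change and what was asked; it could see no number of the calculation. In the drawing the pyrrolide carries a formal negative charge on N4, and C3 of the substrate bears Cl6. C3-N4 forms and C3-Cl6 breaks, and chloride is released. The step is an attack of an anionic nucleophile at a halogen-bearing aromatic carbon.

The forecaster reasoned that the ring nitrogen next to C3 would take up the negative charge that builds during addition. It expected the fused benzene ring and the second chlorine on it to help a little further. The forecaster judged the pyrrolide to be a weak nucleophile, because its charge should be spread over its ring. The forecaster assumed that the anion would sit bound against the acidic triazole hydrogen and the methylene hydrogens in the reactants. It expected that binding to be partly given up at the transition state, which should add to the barrier. The forecaster pictured the highest point as a late addition structure with chloride partly leaving. It expected the carbon-chlorine bond to stretch noticeably from its normal length. From these points the forecaster inferred a figure for the barrier and one for each of the two bonds.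

Both energies and geometries are those of OrbMol v2 (a neural network potential). Barriers start from the complex of the two partners, as gas-phase electronic energy, unless noted. For the height of the step, the computation shows a barrier of 12.5 kcal/mol. The blind forecast of 15.0 kcal/mol for the barrier turned out 2.5 kcal/mol too high. The balance of the whole step is a reaction energy of -32.6 kcal/mol from the first minimum to the last, with the products still together as one complex. The barrier rests on a single initial conformer.

Now the structure at the transition state. GFN2-xTB supplied both the charges and the Wiberg bond orders. The pyrrolide has given up charge at the transition state, and the substrate has taken up charge at the transition state.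

The bond to the incoming nitrogen is the next question. The product has C3-N4 measuring 1.41 Å at the path's end. The optimised transition state has a bond order of 0.40 for C3-N4 in the transition state and C3-N4 measuring 1.99 Å in the transition state. The forecast of 1.90 Å for C3-N4 was 0.09 Å too short.

Now the bond to chlorine. The reactant has a C3-Cl6 length of 1.75 Å at the start of the path. The computed saddle point shows a bond order of 0.88 for C3-Cl6 in the transition state and C3-Cl6 measuring 1.80 Å at the saddle point. The guess of 2.00 Å for C3-Cl6 turned out 0.20 Å too long. The potential stands in for ωB97M-V with def2-TZVPD. A fit to DFT on related steps lowered the energy of the saddle point by three tenths of a kcal/mol.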